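What does this ring closure cost?

The step as drawn: `FC(c1ccc(/C=C/C=C/C(=O)N(c2[c:8]c3c(cc2)N(C)[C@@H](C(C)C)C(N[C@@H](C3)CO)=O)C[CH:2]=[CH2:1])cc1)(F)F>>c1(/C=C/C=C/C(=O)N2C[C@@H:2]([CH2:1])[c:8]3c4c(N([C@@H](C(C)C)C(=O)N[C@@H](C4)CO)C)ccc32)ccc(cc1)C(F)(F)F`

What sits on and next to the reacting atoms? C8 is the aryl carbon carrying the radical, with no hydrogen drawn on it. It lies between two ring carbons: one bears the allyl nitrogen, the other the methylene group of the large ring. That nitrogen also holds an acyl group, a diene chain carrying an aryl ring with a trifluoromethyl group. C2 is the inner alkene carbon of the allyl group. It bears a hydrogen and a methylene group attached to the nitrogen. C1 is the terminal alkene carbon, with two hydrogens.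

One bond forms, C2-C8, and nothing breaks as drawn. C1-C2 becomes a single bond, and the radical sits on C1 in the product. As drawn, the step is a closure of a five-membered ring by an aryl radical onto an allyl group.

So, two geometry questions. How far apart are C2 and C8 in the transition structure? And how long is C1-C2 there?

The reactant shows C1-C2 measuring 1.32 Å at the reactant end of the path. The transition state has a C2-C8 length of 2.38 Å in the transition structure and C1-C2 measuring 1.34 Å in the transition state. The product has C2-C8 measuring 1.52 Å at the product end and C1-C2 measuring 1.49 Å at the end of the path.

Now the energy. The origin of both geometries and energies is the neural network potential OrbMol v2. Barriers start from the reactant-side minimum, in gas-phase electronic energy. How high is the climb? The ring closure faces a 1.4 kcal/mol barrier. And the product side? The step comes out with a reaction energy of -38.1 kcal/mol, from one end of the path to the other. The path was traced from one initial conformer. The potential was trained to match ωB97M-V in def2-TZVPD.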